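`CC(C)(C)c1ccc[n:8][c:1]1[N:6]=[N+:7]=[N-:3]`

What does swapping the tert-butyl group for a (trimethylsilyl)methyl group do to the barrier when the azide closes onto the ring nitrogen?

Start with the drawings. Both reactants are pyridines with an azide on C1, the ring carbon joined to the ring nitrogen N8. The azide runs from N6 on C1 through N7 to the terminal N3. The varied group stands on the other ring neighbour of C1. It sits beside a reacting atom, and on neither atom of the new bond. In the tert-butyl member, `CC(C)(C)c1ccc[n:8][c:1]1[N:6]=[N+:7]=[N-:3]`, a quaternary carbon is joined directly to the ring. In the (trimethylsilyl)methyl member, `C[Si](C)(C)Cc1ccc[n:8][c:1]1[N:6]=[N+:7]=[N-:3]`, a methylene stands between the ring and the silicon. The new bond is N8-N3. The product `CC(C)(C)c1cccn2nnnc12` carries a fused five-membered ring of four nitrogens and one carbon.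

From the structures alone, the forecaster reasoned that N8 would act as a donor toward the electrophilic N3. It reasoned that the carbon-silicon bond of the (trimethylsilyl)methyl group would feed electron density into the pyridine ring. That extra donation should reach N8 and should stabilize the forming N8-N3 bond at the transition state. The forecaster expected the (trimethylsilyl)methyl member to have the lower barrier, and it guessed a figure for the gap.

What follows is electronic energy at ωB97M-V/def2-TZVP on geometries from B3LYP-D3(BJ)/def2-SVP in the gas phase wherever nothing else is named, with each barrier counted from the reactant at its lowest located minimum. The blind forecast that the (trimethylsilyl)methyl member would have the lower barrier does not hold: the barrier in electronic energy above the reactant at its lowest located minimum at ωB97M-V/def2-TZVP//B3LYP-D3(BJ)/def2-SVP in the gas phase for the (trimethylsilyl)methyl member, 19.9 kcal/mol, is higher than that for the tert-butyl member, 18.3 kcal/mol. On the size of the margin, the blind forecast of 1.2 kcal/mol for the gap by which the (trimethylsilyl)methyl member would lie below the other, both barriers taken in electronic energy above the reactant at its lowest located minimum at ωB97M-V/def2-TZVP//B3LYP-D3(BJ)/def2-SVP in the gas phase, came out 2.8 kcal/mol too large. From one member to the other, the barrier in electronic energy above the reactant at its lowest located minimum at ωB97M-V/def2-TZVP//B3LYP-D3(BJ)/def2-SVP in the gas phase of the tert-butyl member lies 1.6 kcal/mol below that of the (trimethylsilyl)methyl member.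

Now look at the two transition states. For what comes next, charges are IAO charges and bond orders are Wiberg bond orders in the IAO basis, at B3LYP-D3(BJ)/def2-SVP. Taking the bond that closes the ring and its two atoms, the two members are about the same in the N8-N3 distance, the charge on N8 and the charge on N3, all at the transition state. Along the path, the transition state is early in both members. At the end of the step, the reaction energy in electronic energy between the separate, relaxed molecules of the two sides at ωB97M-V/def2-TZVP//B3LYP-D3(BJ)/def2-SVP in the gas phase for the tert-butyl member, -8.8 kcal/mol, is lower than that for the (trimethylsilyl)methyl member, -6.6 kcal/mol. Turning back to the barriers, the barrier in electronic energy above the reactant at its lowest located minimum at B3LYP-D3(BJ)/def2-SVP in the gas phase for the (trimethylsilyl)methyl member, 20.0 kcal/mol, is higher than that for the tert-butyl member, 18.3 kcal/mol.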